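What does "the barrier" of this step mean, and how many correct numbers can stand under that one name?

On the left of `C[C:3]1(C)[C:8](c2cccc(C#N)c2)=[CH:2][CH2:7][S:9]1(=O)=O>>C[C:3](C)=[C:8](c1cccc(C#N)c1)[CH:2]=[CH2:7].O=[S:9]=O`, S9 carries two oxygens and is bonded to C3 and C7. C3 carries two methyl groups, and its neighbour C8 carries a phenyl ring with a cyano group on it. C7 is a methylene, and its neighbour C2 is joined to C8 by the double bond of the ring. The reactant is a five-membered ring of one sulfur and four carbons. Two bonds break, C3-S9 and C7-S9. C3-C8 rises to a double bond, C2-C7 rises to a double bond, and C8-C2 drops to a single bond.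

The step drawn here, read from left to right, is a cheletropic loss of sulfur dioxide from a 3-sulfolene to a diene.

How high is the saddle point of this step above the reactant? How does that figure move from one kind of energy to the next, from one level of theory to the next, and on entering a continuum medium?

Unless something else is named, barriers are counted from the reactant at its lowest located minimum and given in electronic energy, in the gas phase, at ωB97M-V/def2-TZVP//B3LYP-D3(BJ)/def2-SVP. The step faces a 35.0 kcal/mol barrier at ωB97M-V/def2-TZVP//B3LYP-D3(BJ)/def2-SVP in the gas phase, in electronic energy, above the reactant at its lowest located minimum.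

With zero-point energy, the step faces a 32.8 kcal/mol barrier at ωB97M-V/def2-TZVP//B3LYP-D3(BJ)/def2-SVP in the gas phase, in electronic energy with zero-point energy, above the reactant at its lowest located minimum.

The enthalpy of activation is the heat content of the transition state minus that of the reactant, with vibrational and thermal terms counted in, at constant pressure. In enthalpy, the step faces a 33.2 kcal/mol barrier at ωB97M-V/def2-TZVP//B3LYP-D3(BJ)/def2-SVP in the gas phase, in enthalpy, above the reactant at its lowest located minimum.

Free energy comes next, with harmonic modes, where the step faces a 31.9 kcal/mol barrier at ωB97M-V/def2-TZVP//B3LYP-D3(BJ)/def2-SVP in the gas phase, in free energy (harmonic, 1 atm), above the reactant at its lowest located minimum. The treatment of the low modes gives a 32.1 kcal/mol barrier at ωB97M-V/def2-TZVP//B3LYP-D3(BJ)/def2-SVP in the gas phase, in free energy (low modes after Grimme, 1 atm), above the reactant at its lowest located minimum.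

The standard state is the last term to change, and with harmonic modes the step faces a 31.9 kcal/mol barrier at ωB97M-V/def2-TZVP//B3LYP-D3(BJ)/def2-SVP in the gas phase, in free energy (harmonic, 1 M), above the reactant at its lowest located minimum.

Now the geometries stay fixed and the level of theory changes. Level after level on the same structures (the saddle point and the minima on both sides, from B3LYP-D3(BJ)/def2-SVP), the barrier in electronic energy above the reactant at its lowest located minimum in the gas phase reads 21.5 kcal/mol at B3LYP-D3(BJ)/def2-SVP, 24.1 kcal/mol at B3LYP/6-31G(d), 26.0 kcal/mol at B3LYP-D3(BJ)/def2-TZVP, 33.6 kcal/mol at PBE0-D3(BJ)/def2-TZVP and 35.0 kcal/mol at ωB97M-V/def2-TZVP. Set against B3LYP-D3(BJ)/def2-SVP, PBE0-D3(BJ)/def2-TZVP//B3LYP-D3(BJ)/def2-SVP raises the barrier, counted from the reactant at its lowest located minimum, by 12.1 kcal/mol; both barriers are in electronic energy in the gas phase.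

Two continuum treatments come last. For the first, going from the gas phase to a conductor-like polarizable continuum model of toluene at B3LYP-D3(BJ)/def2-SVP, in electronic energy, raises the barrier, counted from the reactant at its lowest located minimum, by 1.1 kcal/mol. For the second, going from the gas phase to the SMD (solvation model based on density) continuum model of acetonitrile at B3LYP-D3(BJ)/def2-SVP, in electronic energy, raises the barrier, counted from the reactant at its lowest located minimum, by 2.2 kcal/mol.

Where does the step lead, once the diene and sulfur dioxide have separated?

The step has a reaction energy of 2.1 kcal/mol at B3LYP-D3(BJ)/def2-SVP in the gas phase, in electronic energy, between the minima at the two ends of the path.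

It has a reaction energy of 13.9 kcal/mol at ωB97M-V/def2-TZVP//B3LYP-D3(BJ)/def2-SVP in the gas phase, in electronic energy, between the minima at the two ends of the path.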